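`C/[N+:9]([CH2-:4])=[CH:6]/[C:8](C)=[O:7].CC(C)[C:5]#[CH:2]>>CC(C)[C:5]1=[CH:2][CH2:4][N:9](C)[C@@H:6]1[C:8](C)=[O:7]`

`C/[N+:9]([CH2-:4])=[CH:6]/[C:8](C)=[O:7].CO[C:5]#[CH:2]>>CO[C:5]1=[CH:2][CH2:4][N:9](C)[C@H:6]1[C:8](C)=[O:7]`

Each of the two reactions drawn here, read from left to right, is a 1,3-dipolar cycloaddition of an azomethine ylide to an alkyne.

The one change is the group on C5: an isopropyl group in the isopropyl member, a methoxy group, bound through its oxygen, in the methoxy member. C5 is an alkyne carbon that takes part in the reaction, so the changed group sits directly on an atom that gains a bond. Everything else is shared. The alkyne is terminal: C5 is triple-bonded to C2, and C2 carries a hydrogen. The ylide is the same molecule in both members, a three-atom chain of C4, N9 and C6. C4 is a methylene end with the negative charge as drawn, N9 is the positively charged nitrogen with a methyl group, and C6 carries an acetyl group made up of C8, its methyl and the carbonyl oxygen O7. Two bonds form, C6-C5 and C4-C2, and none breaks as drawn. C5-C2 is a triple bond on the left and a double bond on the right, and N9-C6 goes from a double bond to a single bond. Each product is a neutral five-membered ring of N9, C4, C2, C5 and C6, with the acetyl group on C6 and the changed group on the ring's alkene carbon C5.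

One set of geometries, from B3LYP-D3(BJ)/def2-SVP, serves both kinds of energy, and the harmonic frequencies come from there too; all barriers here come from one level, B3LYP-D3(BJ)/def2-SVP, in the gas phase; a barrier means, for both members, the height above the separated molecules; gaps of 1.0 kcal/mol or less are left uncalled; the zero-point-corrected energy is the electronic energy plus the zero-point energy of the harmonic vibrations.

The isopropyl member's barrier stands at 3.0 kcal/mol and the methoxy member's at 2.0 kcal/mol in electronic energy; at 1.0 kcal/mol apart the two are too close to call.

The barriers in the zero-point-corrected energy are 4.0 kcal/mol for the isopropyl member and 2.8 kcal/mol for the methoxy member; between the two lies a gap of 1.2 kcal/mol, the methoxy member being the lower.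

The isopropyl member's barrier moves by +1.0 kcal/mol from electronic energy to the zero-point-corrected energy, the methoxy member's by +0.8 kcal/mol; the gap, the methoxy member's barrier less the isopropyl member's, goes from -1.0 kcal/mol to -1.2 kcal/mol: a move of 0.2 kcal/mol.

For the 32 pairs counted in this class, which 41 reactions make up, by size, the median move is 1.1 kcal/mol for a barrier and 0.1 kcal/mol for a gap, and eight gaps of ten move by 0.2 kcal/mol or less; of the 16 pairs whose gap is called in electronic energy, the order in the zero-point-corrected energy is the same in 16, the reverse in none and too close to call in none; this pair is one of those counted.

Turning to a further pair of the class, carry the gap over from electronic energy to the zero-point-corrected energy unchanged and allow 0.2 kcal/mol, which covers eight cases of ten; a barrier by itself moves by 1.1 kcal/mol in the median, at least twice as far as a gap (0.1 kcal/mol); how true the harmonic treatment is lies outside these numbers.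

This pair's gap moves by 0.2 kcal/mol, within the allowance of 0.2 kcal/mol; in electronic energy the two are too close to call; in the zero-point-corrected energy the methoxy member has the lower barrier.

How often such an estimate holds was counted on some computed cases of the class; for further cases it may hold less often.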